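`[F-:9].C1C[CH:5]1[CH2:7][Br:6]`

Two bonds have to break and one has to be made. F9-H5 forms, H5-C5 breaks, and C7-Br6 breaks. In the drawn structures C5-C7 rises to a double bond, and it ends up hanging off the three-membered ring.

The players are simple. The base is fluoride, `[F-:9]`, carrying a formal negative charge. The substrate is `C1C[CH:5]1[CH2:7][Br:6]`, a cyclopropane ring whose carbon C5 bears one hydrogen, H5, and a methylene group, C7, which holds the bromine Br6. On the product side stand `[FH:9]`, `[Br-:6]` and `C1C[C:5]1=[CH2:7]`. The negative charge that came in on F9 leaves on Br6. The whole reaction is `[F-:9].C1C[CH:5]1[CH2:7][Br:6]>>[FH:9].[Br-:6].C1C[C:5]1=[CH2:7]`, and the calculated transition state has the anti shape.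

What does a chemist want to know about such an elimination? Does the hydrogen leave C5 as it arrives at F9, or is there a gap between the two events? Where along the way does the top of the hill lie? How high is that hill? And how do the three bonds look at the top?

Some housekeeping comes ahead of any number. For everything that follows, the level is B3LYP-D3(BJ)/ma-def2-SVP (no p functions on hydrogen) in a conductor-like polarizable continuum model of acetonitrile and the energies are given in electronic energy, unless something else is named; a barrier is counted from the complex of the two partners; the geometries were optimised in that medium too. Also, by bond order is meant the Wiberg bond order in the IAO basis.

Now walk the path from the reactant end. The things to watch are the distance from F9 to H5, the grip of C5 on H5, and the grip of C7 on Br6. The calculation finds that 26% into the stretch of the path in which the bonds change, the electronic energy at B3LYP-D3(BJ)/ma-def2-SVP (no p functions on hydrogen) in a conductor-like polarizable continuum model of acetonitrile stands at 10.0 kcal/mol above the complex of the two partners; F9-H5 is 1.58 Å long (bond order 0.12), H5-C5 is 1.14 Å long (0.75), C7-Br6 is 2.32 Å long (0.75).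

Next, look at the hydrogen on its way between the carbon and the fluorine, and at the bromine on the other carbon. The calculation finds that 51% into that stretch the energy stands at 17.0 kcal/mol; F9-H5 is 1.22 Å long (bond order 0.36), H5-C5 is 1.35 Å long (0.44), C7-Br6 is 2.57 Å long (0.38).

Where is the summit? According to the calculation, the transition state comes at 51% of the stretch of the path in which the bonds change. By the same calculation, judged by how far the bond changes have come, the transition state is central.

How high is the hill, then? Along this path the calculation gives a barrier of 17.0 kcal/mol in electronic energy above the complex of the two partners at B3LYP-D3(BJ)/ma-def2-SVP (no p functions on hydrogen) in a conductor-like polarizable continuum model of acetonitrile. A second energy evaluation on the same geometries gives a barrier of 16.3 kcal/mol in electronic energy above the complex of the two partners at ωB97M-V/def2-TZVP//B3LYP-D3(BJ)/ma-def2-SVP (no p functions on hydrogen) in a conductor-like polarizable continuum model of acetonitrile.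

Are there any stops on the way? The calculation says that the path has a single stage.

That leaves the question about the hydrogen and its two partners. The calculation finds that along the path H5-C5 and F9-H5 change together.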